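Question: what does "the barrier" of the step below mean, and how far does its number depend on the way it is counted?

Answer: start from the groups on the reacting atoms. In `C[C:8](=[O:5])[C:4](=[C:6]=[O:10])CC(C)C`, C4 bears an isobutyl group and is bonded to two further carbons. One is C8, which bears a methyl group and is double-bonded to O5. The other is C6, the central carbon of the ketene unit, which is double-bonded to O10. The partner `[CH:9]#[CH:3]` has one hydrogen on each of C3 and C9. The reaction as drawn is `CC(C)C[C:4]([C:8](C)=[O:5])=[C:6]=[O:10].[CH:9]#[CH:3]>>CC(C)C[c:4]1[c:8](C)[o:5][cH:9][cH:3][c:6]1=[O:10]`. The bonds O5-C9 and C6-C3 form. The drawn product has a six-membered ring that contains one oxygen. The step drawn here, read from left to right, is a [4+2] cycloaddition of an alpha-oxoketene with an alkyne to a 4H-pyran-4-one.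

From the structures one would expect a polarized four-atom unit. The forecaster reasoned that C6 should be strongly electrophilic and that O5 should be the nucleophilic end. It thought that acetylene would be an unreactive partner with no polarization to match. The forecaster expected the linear alkyne to bend considerably on the way to the saddle point. It inferred a barrier somewhat above that of simple dienes with simple alkenes. On the energy of reaction, the forecaster reasoned that a ketene cumulene and a triple bond would both be high in energy per bond. It expected both to be traded for two new bonds and a conjugated ring. The forecaster concluded that the reaction energy should be negative.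

An energy needs a convention: energies are given in electronic energy at ωB97M-V/def2-TZVP//B3LYP-D3(BJ)/def2-SVP in the gas phase, unless something else is named, and a barrier is counted from the separated molecules. The calculation finds a barrier of 24.6 kcal/mol in electronic energy above the separated molecules at ωB97M-V/def2-TZVP//B3LYP-D3(BJ)/def2-SVP in the gas phase. As to the height of the climb, the blind forecast of 27.0 kcal/mol for the barrier in electronic energy above the separated molecules at ωB97M-V/def2-TZVP//B3LYP-D3(BJ)/def2-SVP in the gas phase was 2.4 kcal/mol too high.

A second starting point is the complex that the partners form. Counted that way, the saddle point stands at a barrier of 26.8 kcal/mol in electronic energy above the complex of the two partners at ωB97M-V/def2-TZVP//B3LYP-D3(BJ)/def2-SVP in the gas phase.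

The same comparison can be made at the level of the geometries. Counted from the complex of the two partners the barrier in electronic energy at B3LYP-D3(BJ)/def2-SVP in the gas phase is 2.6 kcal/mol higher than counted from the separated molecules. Keep basis-set superposition in mind: with a double-zeta basis, partners that sit close use each other's basis functions, so the complex and the saddle point both come out a few kcal/mol too low relative to the separated molecules.

Now the level of theory, with the structures left untouched. With the saddle point and the minima on both sides kept as optimised at B3LYP-D3(BJ)/def2-SVP, the barrier in electronic energy above the separated molecules in the gas phase comes to 18.2 kcal/mol at B3LYP-D3(BJ)/def2-SVP, 25.2 kcal/mol at M06-2X/6-311+G(d,p), 21.8 kcal/mol at M06-2X/6-31G(d) and 24.6 kcal/mol at ωB97M-V/def2-TZVP. Measured against the level of the geometries, in electronic energy in the gas phase, the change from B3LYP-D3(BJ)/def2-SVP to M06-2X/6-31G(d)//B3LYP-D3(BJ)/def2-SVP raises the barrier, counted from the separated molecules, by 3.6 kcal/mol. Likewise, in electronic energy in the gas phase, the change from B3LYP-D3(BJ)/def2-SVP to M06-2X/6-311+G(d,p)//B3LYP-D3(BJ)/def2-SVP raises the barrier, counted from the separated molecules, by 7.0 kcal/mol.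

One more kind of shift comes last. Going from the gas phase to a conductor-like polarizable continuum model of acetonitrile at B3LYP-D3(BJ)/def2-SVP, in electronic energy, raises the barrier, counted from the separated molecules, by 2.5 kcal/mol. Going from the gas phase to the SMD (solvation model based on density) continuum model of acetonitrile at B3LYP-D3(BJ)/def2-SVP, in electronic energy, raises the barrier, counted from the separated molecules, by 2.2 kcal/mol. Going from the gas phase to a conductor-like polarizable continuum model of toluene at B3LYP-D3(BJ)/def2-SVP, in electronic energy, raises the barrier, counted from the separated molecules, by 1.4 kcal/mol. Going from the gas phase to the SMD (solvation model based on density) continuum model of toluene at B3LYP-D3(BJ)/def2-SVP, in electronic energy, raises the barrier, counted from the separated molecules, by 1.1 kcal/mol.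

That leaves the place where the step leads. The path has a -57.2 kcal/mol reaction energy in electronic energy between the minima at the two ends of the path at ωB97M-V/def2-TZVP//B3LYP-D3(BJ)/def2-SVP in the gas phase. The step shows a -63.2 kcal/mol reaction energy in electronic energy between the minima at the two ends of the path at B3LYP-D3(BJ)/def2-SVP in the gas phase. The reaction has a -59.4 kcal/mol reaction energy in electronic energy between the separate, relaxed molecules of the two sides at ωB97M-V/def2-TZVP//B3LYP-D3(BJ)/def2-SVP in the gas phase. The blind forecast of -55.0 kcal/mol for the reaction energy in electronic energy between the separate, relaxed molecules of the two sides at ωB97M-V/def2-TZVP//B3LYP-D3(BJ)/def2-SVP in the gas phase was 4.4 kcal/mol too high.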